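`C[C:6]#[N+:7][CH-:8][C:2](Cl)=[CH2:3]>>C[C:6]1=[N:7][CH:8]=[C:2](Cl)[CH2:3]1`

`C[Si](C)(C)[C:2](=[CH2:3])[CH-:8][N+:7]#[C:6]C>>C[Si](C)(C)[C:2]1=[CH:8][N:7]=[C:6](C)[CH2:3]1`

The pair shown is made of two reactions of a single class: each time, from left to right as drawn, a 1,5-electrocyclisation of a C-vinyl nitrile ylide.

The single change between the two structures is the group on C2: a chlorine atom in the chloro member, a trimethylsilyl group, bonded through its silicon, in the trimethylsilyl member. In each member the left-hand side is an open chain: C6, which bears a methyl group, is triple-bonded to N7, N7 is joined to C8, C8 is joined to C2, and C2 is double-bonded to the methylene end C3. N7 carries a formal plus charge and C8 a formal minus charge. The right-hand side is a neutral five-membered ring of C6, N7, C8, C2 and C3. The ring has one bond that the chain has not, the new bond C6-C3, and no bond between two atoms is lost. C6-N7 is a triple bond on the left-hand side and a double bond on the right-hand side. C2-C3 drops to a single bond. C8-C2 rises to a double bond. The varied group sits on C2 on both sides, on an atom whose own bonds change. That atom is bonded to C3, one end of the new bond.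

Either member's reaction energy is a difference between the reactant and the product, each at its lowest located minimum: right-hand side less left-hand side; the four numbers rest on the structures optimised at B3LYP-D3(BJ)/def2-SVP, on which the harmonic frequencies are computed at the same level; two reaction energies within 1.0 kcal/mol of each other are too close to call; otherwise the more negative one is named as the lower; what is compared throughout is the reaction energy at B3LYP-D3(BJ)/def2-SVP in the gas phase; each free energy is that of ideal gases at 1 atm and 298.15 K.

Taken in electronic energy, the reaction energy is -39.7 kcal/mol in the chloro member's case and -42.3 kcal/mol in the trimethylsilyl member's; the two differ by 2.6 kcal/mol, with the trimethylsilyl member the lower.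

The reaction energies in free energy are -36.1 kcal/mol (the chloro member) and -40.1 kcal/mol (the trimethylsilyl member); the difference comes to 4.0 kcal/mol, and the lower value belongs to the trimethylsilyl member.

The trimethylsilyl member's reaction energy less the chloro member's equals the energy of an exchange on paper, in which the trimethylsilyl member's reaction runs forwards and the chloro member's backwards.

The step from electronic energy to free energy changes the reaction energy of the chloro member by +3.6 kcal/mol and that of the trimethylsilyl member by +2.2 kcal/mol: the difference goes from -2.6 kcal/mol to -4.0 kcal/mol, a change of 1.4 kcal/mol.

Within the class (121 counted pairs from 108 reactions), by size, reaction energies shift by 3.9 kcal/mol in the median and differences change by 0.7 kcal/mol; eight in ten differences change by no more than 1.1 kcal/mol; a lower member is named in electronic energy in 82 pairs; in free energy that member stays lower in 79, gives way in none, and the call is too close in 3; this pair is one of the pairs counted for the class.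

For a pair of the class that was not counted, take the difference in free energy to be its value in electronic energy: within 1.1 kcal/mol of that value eight times out of ten; the lower member stays the lower in 79 of 82 pairs that can be ranked; one reaction energy alone shifts by 3.9 kcal/mol in the median, at least double the 0.7 kcal/mol of a difference; whether the harmonic treatment is right in itself, these counts do not say.

Carried over unchanged, this pair's difference would be off by 1.4 kcal/mol, outside the 1.1 kcal/mol allowed; the ranking is the same both times: the trimethylsilyl member lies lower in electronic energy and in free energy.

How often such an estimate holds was counted on some computed cases of the class; for further cases it may hold less often.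

The electronic reaction energies are better taken from ωB97M-V/def2-TZVP, which on the same geometries gives -49.3 kcal/mol for the chloro member and -52.1 kcal/mol for the trimethylsilyl member.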